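The question is how high the barrier of the step `C[N-:7][N+:2]#[C:9]C(F)(F)F.CO[C:3]#[C:8]C>>CO[c:3]1[n:7](C)[n:2][c:9](C(F)(F)F)[c:8]1C` comes out at each of several levels of theory on the same optimised structures, and how far each value lies from that of the level that found those structures.

The ring of atoms in which the bonds change holds C9, N2, N7, C3 and C8: at the saddle point these reacting atoms form a ring of five atoms. N7, N2 and C9 come from `C[N-:7][N+:2]#[C:9]C(F)(F)F`. N7 carries a methyl group and the negative formal charge, N2 carries the positive formal charge, and C9 carries the trifluoromethyl group and is joined to N2 by a triple bond as drawn. C3 and C8 come from `C[C:8]#[C:3]OC`. A triple bond joins them, C3 carries the methoxy group and C8 carries a methyl group. Two bonds form, C9-C8 and N7-C3, and they close the ring of the product `COc1c(C)c(C(F)(F)F)nn1C`. In that product, a five-membered ring as drawn, each atom still carries its group, and neither formal charge remains. The step drawn here, read from left to right, is a 1,3-dipolar cycloaddition of a nitrile imine to an alkyne.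

The saddle point and the minima on both sides were optimised at B3LYP-D3(BJ)/def2-SVP. Each of the levels PBE0-D3(BJ)/def2-TZVP, ωB97M-V/def2-TZVP and ωB97X-D/def2-SVP is a single point on those structures. How high is the barrier at each of them? What reaction energy does each give? By how much does each barrier differ from the barrier at the level of the optimisation?

Throughout, energies are given in electronic energy at B3LYP-D3(BJ)/def2-SVP in the gas phase, unless something else is named, and a barrier is counted from the complex of the two partners. The optimised saddle point has a barrier in electronic energy above the complex of the two partners at B3LYP-D3(BJ)/def2-SVP in the gas phase that comes to 10.7 kcal/mol. The first single point gives a barrier in electronic energy above the complex of the two partners at PBE0-D3(BJ)/def2-TZVP//B3LYP-D3(BJ)/def2-SVP in the gas phase that comes to 11.9 kcal/mol. The second, with another functional on the same basis set, gives a barrier in electronic energy above the complex of the two partners at ωB97M-V/def2-TZVP//B3LYP-D3(BJ)/def2-SVP in the gas phase that comes to 14.7 kcal/mol. The third, with a further functional on the basis set of the optimisation, gives a barrier in electronic energy above the complex of the two partners at ωB97X-D/def2-SVP//B3LYP-D3(BJ)/def2-SVP in the gas phase that comes to 13.4 kcal/mol.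

Now the reaction energies, taken in the same order. The optimised minima have a reaction energy of -114.1 kcal/mol in electronic energy between the minima at the two ends of the path at B3LYP-D3(BJ)/def2-SVP in the gas phase. The first single point gives a reaction energy of -119.7 kcal/mol in electronic energy between the minima at the two ends of the path at PBE0-D3(BJ)/def2-TZVP//B3LYP-D3(BJ)/def2-SVP in the gas phase. The second gives a reaction energy of -119.1 kcal/mol in electronic energy between the minima at the two ends of the path at ωB97M-V/def2-TZVP//B3LYP-D3(BJ)/def2-SVP in the gas phase. The third gives a reaction energy of -125.1 kcal/mol in electronic energy between the minima at the two ends of the path at ωB97X-D/def2-SVP//B3LYP-D3(BJ)/def2-SVP in the gas phase.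

What remains is the shift of the barrier at each single point, once more in the same order. For the first, in electronic energy in the gas phase, the change from B3LYP-D3(BJ)/def2-SVP to PBE0-D3(BJ)/def2-TZVP//B3LYP-D3(BJ)/def2-SVP raises the barrier, counted from the complex of the two partners, by 1.2 kcal/mol. For the second, in electronic energy in the gas phase, the change from B3LYP-D3(BJ)/def2-SVP to ωB97M-V/def2-TZVP//B3LYP-D3(BJ)/def2-SVP raises the barrier, counted from the complex of the two partners, by 4.0 kcal/mol. For the third, in electronic energy in the gas phase, the change from B3LYP-D3(BJ)/def2-SVP to ωB97X-D/def2-SVP//B3LYP-D3(BJ)/def2-SVP raises the barrier, counted from the complex of the two partners, by 2.7 kcal/mol.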